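`C=C[C:5]#[N+:4][O-:7].CC(C)(Br)[CH:1]=[O:6]`

The bonds to be made are C5-O6 and O7-C1, and what gives way for them shows in the same drawing: `C=C[C:5]#[N+:4][O-:7].CC(C)(Br)[CH:1]=[O:6]>>C=C[C:5]1=[N:4][O:7][C@H:1](C(C)(C)Br)[O:6]1`. The step drawn here, read from left to right, is a 1,3-dipolar cycloaddition of a nitrile oxide to a carbonyl group.

The left-hand partner is the nitrile oxide: C5 carries a vinyl group and is triple-bonded to N4, which bears a positive charge, and N4 is joined to O7, which bears a negative charge. The other partner is an aldehyde: C1 carries one hydrogen, is double-bonded to O6, and is joined to a carbon that holds a bromine atom and two methyl groups. On the product side stands one neutral molecule with a five-membered ring made up of C5, N4, O7, C1 and O6. C5-N4 is a double bond there, and O6-C1 drops to a single bond. No pair of atoms bonded on the left comes apart. The formal charges on N4 and O7 are gone. C1 now bears two oxygens, its hydrogen and the bromine-bearing carbon, and it is drawn as a stereocentre of one defined configuration.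

All energies are electronic energies in the gas phase; each reaction energy is taken between the separate, relaxed molecules of the two sides; both levels are run on one set of geometries, from B3LYP-D3(BJ)/def2-SVP. This step's reaction energy is -29.1 kcal/mol at B3LYP/def2-SVP and -35.3 kcal/mol at B3LYP-D3(BJ)/def2-SVP, a shift of -6.2 kcal/mol. Within the class, over 73 counted steps, the shift has a median of -5.1 kcal/mol, eight of ten from -5.7 kcal/mol to -4.2 kcal/mol; this step is among those counted and lies under that span. For a further step of this class, the reaction energy at B3LYP-D3(BJ)/def2-SVP is estimated as the one at B3LYP/def2-SVP less 5.1 kcal/mol, with a margin of 0.9 kcal/mol, as far as that span reaches from the median; that margin is on the change of level alone. For this step the rule yields -29.1 kcal/mol less 5.1 kcal/mol, that is -34.2 kcal/mol; the value computed at B3LYP-D3(BJ)/def2-SVP is -35.3 kcal/mol; 1.1 kcal/mol apart, outside the margin. On the same geometries the more reliable ωB97M-V/def2-TZVP gives this step a reaction energy of -43.4 kcal/mol.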